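Let us start with what the forecaster has in front of it. It can see the structures of the two molecules, the bonds that change, the level and the medium. It cannot see a single number from the calculation, and neither an energy nor a length has been given to it. We put the step on the board as it stands: `COC(=O)[CH:4]=[N+:9]=[N-:6].COC(=O)[C:7]#[C:5]C(F)(F)F>>COC(=O)[C@H:4]1[N:9]=[N:6][C:5](C(F)(F)F)=[C:7]1C(=O)OC`. As drawn, from left to right, this step is a 1,3-dipolar cycloaddition of a diazo compound to an alkyne. Partner A is `COC(=O)[CH:4]=[N+:9]=[N-:6]`, which bears C4, N6 and N9, and partner B is `COC(=O)[C:7]#[C:5]C(F)(F)F`, which bears C5 and C7.

Let us read the drawing before we reason about it. C4 bears a hydrogen and an ester group, and it is bonded to N9, which in turn is bonded to the end atom N6. In partner B, C7 bears an ester group and C5 bears the trifluoromethyl group, with a triple bond between them. Two bonds form, C4-C7 and N6-C5. As drawn, C4-N9 drops to a single bond and C7-C5 drops to a double bond. The product is a ring of five atoms, C4, N9, N6, C5 and C7, in which C4 still bears its hydrogen and its ester group.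

Now the reasoning from these structures alone. The forecaster reasoned that C4 would carry the nucleophilic character of the dipole. It thought the ester group on C4 would dampen that character somewhat. N6 was thought to be the weaker end. The forecaster judged that the ester group on C7 and the trifluoromethyl group on C5 would make the alkyne strongly electron-poor. The forecaster expected C4-C7 to be the shorter contact at the transition state, and it expected N6-C5 to be noticeably longer. The forecaster argued that the two groups on the alkyne would narrow the gap between the filled orbital of the dipole and the empty orbital of the alkyne. The forecaster judged that the weakened donor strength of C4 would offset part of that, and it reasoned its way to one figure for the barrier. The forecaster reasoned that the step should be strongly exothermic, with two sigma bonds formed at the cost of pi bonds, and that the transition state should come early on the path.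

What does the calculation make of the step? The path runs in one stage, and the saddle point carries a single imaginary frequency of 406i cm-1. Take the carbon-carbon contact: the optimised structure has C4-C7 measuring 2.23 Å at the transition state, and the forecast of 2.20 Å for C4-C7 turned out 0.03 Å too short, which counts as a hit. On the nitrogen side of the ring we read N6-C5 measuring 2.19 Å. The forecast of 2.60 Å for N6-C5 turned out 0.41 Å too long. The finished ring gives us the yardstick, with C4-C7 measuring 1.49 Å at the product end of the path and N6-C5 measuring 1.42 Å.

How far along are the bonds at this point? To answer we fix our terms: by bond order is meant the Wiberg bond order in the IAO basis, by charge the IAO charge, at B3LYP-D3(BJ)/def2-SVP. The bond order of C4-C7 at the transition state, 0.30, and that of N6-C5, 0.30, are about the same. Among the bonds the two molecules bring with them, the saddle point has a bond order of 1.28 for C4-N9 at the transition state, a bond order of 2.42 for C7-C5 and a bond order of 2.31 for N9-N6. C4-C7 stands at 29% of its change in bond order, and N6-C5 stands at 27% of its change in bond order. The two forming bonds have made 28% of their change in bond order on average, and the calculation adds a synchronicity of 0.95 at the transition state. The blind forecast that the transition state would be early holds: the saddle point is early.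

The same structure speaks to the movement of charge: partner A has given up 0.16 e of charge at the transition state, and partner B has taken up 0.16 e of charge at the transition state. On the frontier orbitals, the gap from the HOMO of partner A to the LUMO of partner B at B3LYP-D3(BJ)/def2-SVP, 4.7 eV, is smaller than the gap from the HOMO of partner B to the LUMO of partner A at B3LYP-D3(BJ)/def2-SVP, 6.4 eV.

That leaves the energies, and we need a convention for them: unless something else is named, barriers are counted from the separated molecules and given in electronic energy, in the gas phase, at M06-2X/def2-TZVP//B3LYP-D3(BJ)/def2-SVP. What does it cost to bring the two partners to the saddle point? The electronic distortion energy of partner B at B3LYP-D3(BJ)/def2-SVP in the gas phase, 10.5 kcal/mol, is smaller than that of partner A, 19.4 kcal/mol. In return the distorted partners have an electronic interaction energy of -22.9 kcal/mol between the two distorted partners at the transition state at B3LYP-D3(BJ)/def2-SVP in the gas phase. Over the whole step the calculation gives a reaction energy of -48.1 kcal/mol at M06-2X/def2-TZVP//B3LYP-D3(BJ)/def2-SVP in the gas phase, in electronic energy, between the separate, relaxed molecules of the two sides. Last comes the height of the climb. On the geometries optimised at B3LYP-D3(BJ)/def2-SVP, the saddle point's and those of the minima on both sides, the barrier in electronic energy above the separated molecules in the gas phase comes to 6.9 kcal/mol at B3LYP-D3(BJ)/def2-SVP, 15.2 kcal/mol at B3LYP/6-31G(d), 12.2 kcal/mol at ωB97X-D/6-311+G(d,p), 10.4 kcal/mol at ωB97X-D/def2-SVP and 13.0 kcal/mol at M06-2X/def2-TZVP. The blind forecast of 12.0 kcal/mol for the barrier in electronic energy above the separated molecules at M06-2X/def2-TZVP//B3LYP-D3(BJ)/def2-SVP in the gas phase turned out 1.0 kcal/mol too low, which counts as a hit.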